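`[BH3-:5][NH3+:6].CC(C)(OC(F)(F)F)[CH:9]=[O:4]>>[BH2:5][NH2:6].CC(C)(OC(F)(F)F)[CH2:9][OH:4]`

`[BH3-:5][NH3+:6].CC(C)(c1ccco1)[CH:9]=[O:4]>>[BH2:5][NH2:6].CC(C)(c1ccco1)[CH2:9][OH:4]`

One class holds both reactions shown: taken from left to right as drawn, either one is a transfer of two hydrogens from an amine borane to a carbonyl group.

One swap separates the two drawings: the trifluoromethoxy member has a trifluoromethoxy group where the 2-furyl member has a 2-furyl group. The bond changes are identical in both members, so I'll note them once. Left-hand side, each time: the amine borane and the carbonyl compound. In the amine borane, B5 is bonded to N6, H6 sits on N6 and H5 on B5, with a formal negative charge on B5 and a formal positive charge on N6. In the carbonyl compound, C9 and O4 share a double bond. Right-hand side, each time: a neutral boron-nitrogen molecule and an alcohol, with the former H5 on C9 and the former H6 on O4. Two bonds are new: H6-O4 and H5-C9. Two are gone: H6-N6 and B5-H5. C9-O4 drops to a single bond.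

Where the swapped group sits: on neither of the atoms whose bonds change. On both sides of each reaction it is attached to the unlabelled carbon next to C9, the one carrying two methyl groups. That puts its point of attachment two bonds from C9 and three from O4. The trifluoromethoxy group is attached through its oxygen, the 2-furyl group through the ring carbon beside the ring oxygen.

A difference of 1.0 kcal/mol or less is too close to call; above that, the lower reaction energy is the more negative or less positive one; neither the kind of energy nor the level changes: each number is an electronic reaction energy at B3LYP-D3(BJ)/def2-SVP; structures are not part of the comparison: reactants and products are the gas-phase ones in both media; one definition serves both members: right-hand side less left-hand side, taken between the separate, relaxed molecules of the two sides.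

The reaction energies in the gas phase are -25.6 kcal/mol (the trifluoromethoxy member) and -23.9 kcal/mol (the 2-furyl member); the two differ by 1.7 kcal/mol, with the trifluoromethoxy member the lower.

The trifluoromethoxy member's reaction energy in a conductor-like polarizable continuum model of acetonitrile amounts to -15.1 kcal/mol, the 2-furyl member's to -12.6 kcal/mol: a difference of 2.5 kcal/mol, and the trifluoromethoxy member lies lower.

The difference, the 2-furyl member's reaction energy less the trifluoromethoxy member's, is what a formal exchange would cost or give: the 2-furyl member's reaction forwards together with the trifluoromethoxy member's backwards.

The step from the gas phase to the conductor-like model of acetonitrile changes the reaction energy of the trifluoromethoxy member by +10.5 kcal/mol and that of the 2-furyl member by +11.3 kcal/mol; that takes the difference from +1.7 kcal/mol to +2.5 kcal/mol: a change of 0.8 kcal/mol.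

From 249 reactions of this class 271 pairs were formed and counted: the median shift of a reaction energy is 10.4 kcal/mol in size, the median change of a difference 0.6 kcal/mol; eight in ten differences change by 1.3 kcal/mol or less; a lower member is named in the gas phase in 198 pairs; in the conductor-like model of acetonitrile that member stays lower in 183, gives way in 1, and the call is too close in 14; this pair is part of that count.

In the case of one more pair from this class, the difference in the gas phase serves as the estimate in the conductor-like model of acetonitrile, to within 1.3 kcal/mol eight times out of ten; of the 198 ranked pairs the ranking survives in 183; for a single reaction energy the median shift is 10.4 kcal/mol, two times the difference's 0.6 kcal/mol or more; whether the continuum model is right in itself, these counts do not say.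

The rule, applied to this pair, misses by 0.8 kcal/mol, within the 1.3 kcal/mol allowed; in the gas phase as in the conductor-like model of acetonitrile, the lower reaction energy belongs to the trifluoromethoxy member.

How often such an estimate holds was counted on some computed cases of the class; for further cases it may hold less often.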